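The question is how high the barrier of the step `C[C:2](O)=[O:9].[H]/N=[CH:1]/[NH:8]C>>[H]/N=[CH:1]/[O:9][C:2](C)(O)[NH:8]C` stands and what its transition state looks like. The forecaster could see the structures, the bonds that change, the level and the medium, and it could see no number of the calculation. Partner A is `C[C:2](=[O:9])O`, which bears C2 and O9, and partner B is `[H]/N=[CH:1]/[NH:8]C`, which bears C1 and N8.

On C2 the drawing shows a methyl group, a hydroxyl group and a double bond to O9. C1 carries one hydrogen, a double bond to a nitrogen bearing hydrogen, and a single bond to N8, and N8 bears a hydrogen and a methyl group. In the product C2 has four single bonds, to the methyl group, the hydroxyl group, N8 and O9, and C1 holds O9 in place of N8. Two bonds form, N8-C2 and C1-O9; N8-C1 breaks; C2-O9 drops to a single bond. N8 passes from C1 to C2, and O9 becomes the link between C2 and C1. The reacting atoms C1, N8, C2 and O9 form a ring of four atoms at the transition state.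

The forecaster reasoned that C2 would sacrifice its pi bond to O9 with no compensating pi bond forming there. The step should be uphill on that account. At C1 the exchange of a nitrogen for an oxygen would cost a mild loss of conjugation as well. The forecaster pictured a four-membered cyclic transition state as cramped, with poor orbital overlap for N8-C1 and N8-C2 at once. It reasoned that no proton shuttle would assist, so the barrier should stand above what a simple nucleophilic addition would cost. The forecaster argued that an uphill step breaking a strong carbon-nitrogen bond should have its transition state past the midpoint. The new bonds would be fairly advanced, and the transition state would be late. It expected C1-O9 to be the shorter of the two new bonds because it thought oxygen smaller and that bond more mature.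

The optimised structures settle the lengths. For the new bond to nitrogen, the path has an N8-C2 distance of 1.42 Å at the product end of the path and an N8-C2 distance of 1.53 Å at the transition state. The forecast of 1.95 Å for N8-C2 came out 0.42 Å too long. The new bond to oxygen comes with a C1-O9 distance of 1.35 Å at the product end of the path and a C1-O9 distance of 1.65 Å at the transition state. The forecast of 1.85 Å for C1-O9 came out 0.20 Å too long. On the breaking side there are an N8-C1 distance of 1.36 Å at the reactant end of the path and an N8-C1 distance of 1.68 Å at the transition state.

For the electronic description of the saddle point, by bond order is meant the Wiberg bond order in the IAO basis, by charge the IAO charge, at B3LYP-D3(BJ)/def2-SVP. The two new bonds appear as N8-C2 with a bond order of 0.84 at the transition state and C1-O9 with a bond order of 0.58. Beside them stand N8-C1 with a bond order of 0.63 and C2-O9 with a bond order of 1.06. Set against both ends of the path, N8-C2 stands at 80% of its change in bond order, C1-O9 stands at 55% of its change in bond order and N8-C1 stands at 48% of its change in bond order. The forecast that C1-O9 would be the shorter and more mature of the two new bonds does not hold. On average the three forming and breaking bonds stand at 61% of their change in bond order. Along the path N8-C2 changes before C1-O9, and along the path N8-C1 lags behind N8-C2. The path has a single stage, with a synchronicity of 0.84 at the transition state. The blind forecast that the transition state would be late holds: the transition state is late.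

Between the partners, partner B has given up 0.20 e of charge at the transition state, and partner A has taken up 0.20 e of charge at the transition state. The frontier orbitals of the separated partners belong beside that charge. The gap from the HOMO of partner A to the LUMO of partner B at B3LYP-D3(BJ)/def2-SVP, 8.7 eV, is larger than the gap from the HOMO of partner B to the LUMO of partner A at B3LYP-D3(BJ)/def2-SVP, 6.2 eV.

What remains is the height of the step. Barriers are counted from the separated molecules; unless something else is named they are given in electronic energy, in the gas phase, at M06-2X/def2-TZVP//B3LYP-D3(BJ)/def2-SVP. Split into the cost of deforming each partner and the attraction between them, the 41.6 kcal/mol of electronic energy to distort partner A, the 49.6 kcal/mol of electronic energy to distort partner B and the electronic interaction energy of -40.6 kcal/mol between them add up to the barrier of 50.6 kcal/mol in electronic energy above the separated molecules at B3LYP-D3(BJ)/def2-SVP in the gas phase. The electronic distortion energy of partner A at B3LYP-D3(BJ)/def2-SVP in the gas phase, 41.6 kcal/mol, is smaller than that of partner B, 49.6 kcal/mol. On the geometries optimised at B3LYP-D3(BJ)/def2-SVP, the saddle point's and those of the minima on both sides, the barrier in electronic energy above the separated molecules in the gas phase comes to 50.6 kcal/mol at B3LYP-D3(BJ)/def2-SVP, 49.7 kcal/mol at ωB97M-V/def2-TZVP and 50.1 kcal/mol at M06-2X/def2-TZVP. The blind forecast of 44.0 kcal/mol for the barrier in electronic energy above the separated molecules at M06-2X/def2-TZVP//B3LYP-D3(BJ)/def2-SVP in the gas phase came out 6.1 kcal/mol too low.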